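In `N#Cc1cccc(-[c:8]2[n:1][n:11][cH:3][n:6][n:7]2)c1.C[C:10]#[CH:4]>>C[C:10]1=[CH:4][C@@H:3]2[N:11]=[N:1][C@@:8]1(c1cccc(C#N)c1)[N:7]=[N:6]2`, the groups on the reacting atoms can be read off the drawing: C8 of the azine carries a phenyl ring with a cyano group meta to its bond to C8, C3 of the azine carries a hydrogen, C10 of the alkyne carries a methyl group, and C4 of the alkyne carries a hydrogen. The step drawn here, read from left to right, is a Diels-Alder reaction of an azine with an alkyne. The azine `N#Cc1cccc(-[c:8]2[n:1][n:11][cH:3][n:6][n:7]2)c1` is a six-membered ring of two carbons and four nitrogens, in the sequence C8, N1, N11, C3, N6, N7. Its two carbons stand across the ring from each other, and each is flanked by two nitrogens. The alkyne `[CH:4]#[C:10]C` is propyne, with its triple bond between C10 and C4. Two bonds form, C8-C10 and C3-C4: the methyl-bearing alkyne carbon joins the aryl-bearing ring carbon, and the alkyne carbon with the hydrogen joins the ring carbon with the hydrogen. C10-C4 drops to a double bond. In the azine ring, C8-N1, C8-N7, N11-C3 and N6-C3 each drop to a single bond, and N1-N11 and N7-N6 each rise to a double bond. The product `C[C:10]1=[CH:4][C@H:3]2[N:6]=[N:7][C@:8]1(c1cccc(C#N)c1)[N:1]=[N:11]2` is bicyclic: C8 and C3 are bridgeheads, linked by three bridges of two atoms each, namely C10 and C4, N1 and N11, N7 and N6. C8 now has four single bonds, one of them to the aryl ring, and C3 has four single bonds, one of them to its hydrogen. The two barriers are taken from the separated molecules; one level serves throughout, B3LYP-D3(BJ)/def2-SVP, for geometries and harmonic frequencies too; free energies are for ideal gases at 1 atm each, 298.15 K; in this class two molecules meet at the saddle point. A Gibbs free energy of activation adds to the electronic barrier the changes in zero-point energy, thermal enthalpy and, times minus the temperature, entropy. This step's barrier: 12.7 kcal/mol in electronic energy, 25.9 kcal/mol in free energy; the correction is +13.2 kcal/mol. Taken alone the entropy term amounts to +12.9 kcal/mol; joining two freely moving molecules into one unit at the saddle point trades translation and rotation for vibration. 182 steps of the class are counted: their median correction is +14.5 kcal/mol, and four of five run from +12.5 kcal/mol to +16.4 kcal/mol; this step's correction lies inside that range. Once 14.5 kcal/mol was added, the electronic barrier came within the margin, 2.0 kcal/mol, of the barrier in free energy in at least four of five counted steps; estimate a further step likewise. This step's own sum, 27.2 kcal/mol, misses the computed 25.9 kcal/mol by 1.3 kcal/mol: inside the margin.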